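How high is the barrier of this step, when one saddle point can be quoted as several different numbers?

Let us take it slowly, and look at the drawing before any energy: `CCC[CH2:7][OH:9].FC[CH:3]=[O:6]>>CCC[CH:7]=[O:9].FC[CH2:3][OH:6]`. On the left, C7 carries a propyl chain, the hydroxyl group made of O9 and H9, and the hydrogen H7. C3 is a carbonyl carbon, double-bonded to O6, and a fluoromethyl group stands next to it. Reading across the arrow, H7-C7 and O9-H9 break, while H7-C3 and H9-O6 form. C7-O9 rises to a double bond and C3-O6 drops to a single bond.

The step drawn here, read from left to right, is an uncatalysed transfer of two hydrogens from an alcohol to a carbonyl group.

Before any calculation, what would one expect from these structures? The forecaster reasoned that a hydride-like H7 passing between two carbons with no metal or Lewis acid should make for a demanding step. It thought the fluoromethyl group would make C3 a readier acceptor, and the propyl chain would make C7 a reasonable hydride source. Those two effects should trim the barrier a little. The forecaster argued that the fluorine would destabilise the aldehyde carbonyl and would sit comfortably in the alcohol. The exchange should then release energy overall.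

Now we need a number, and a convention to go with it. The level is ωB97M-V/def2-TZVP//B3LYP-D3(BJ)/def2-SVP in the gas phase, the energies are given in electronic energy and a barrier is counted from the separated molecules, unless something else is named. The calculation finds a barrier of 25.8 kcal/mol in electronic energy above the separated molecules at ωB97M-V/def2-TZVP//B3LYP-D3(BJ)/def2-SVP in the gas phase.

The blind forecast of 35.0 kcal/mol for the barrier in electronic energy above the separated molecules at ωB97M-V/def2-TZVP//B3LYP-D3(BJ)/def2-SVP in the gas phase came out 9.2 kcal/mol too high.

That is the bare electronic energy, and from here we walk through the other kinds one at a time. Next on the ladder is zero-point energy: going from electronic energy to electronic energy with zero-point energy at B3LYP-D3(BJ)/def2-SVP in the gas phase lowers the barrier, counted from the separated molecules, by 2.3 kcal/mol. With the zero-point term in place, the step has a barrier of 23.5 kcal/mol in electronic energy with zero-point energy above the separated molecules at ωB97M-V/def2-TZVP//B3LYP-D3(BJ)/def2-SVP in the gas phase.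

The enthalpy of activation is the difference in heat content between the saddle point and the separated molecules. On that scale the step has a barrier of 22.7 kcal/mol in enthalpy above the separated molecules at ωB97M-V/def2-TZVP//B3LYP-D3(BJ)/def2-SVP in the gas phase.

Free energy comes next, and here the step shows a barrier of 35.7 kcal/mol in free energy (harmonic, 1 atm) above the separated molecules at ωB97M-V/def2-TZVP//B3LYP-D3(BJ)/def2-SVP in the gas phase. Going from electronic energy to free energy (harmonic, 1 atm) at B3LYP-D3(BJ)/def2-SVP in the gas phase raises the barrier, counted from the separated molecules, by 9.9 kcal/mol. Treating the low modes differently brings us to a barrier of 36.4 kcal/mol in free energy (low modes after Grimme, 1 atm) above the separated molecules at ωB97M-V/def2-TZVP//B3LYP-D3(BJ)/def2-SVP in the gas phase.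

The standard state is the remaining choice. With harmonic modes, the step then shows a barrier of 33.8 kcal/mol in free energy (harmonic, 1 M) above the separated molecules at ωB97M-V/def2-TZVP//B3LYP-D3(BJ)/def2-SVP in the gas phase. With the Grimme treatment, it shows a barrier of 34.5 kcal/mol in free energy (low modes after Grimme, 1 M) above the separated molecules at ωB97M-V/def2-TZVP//B3LYP-D3(BJ)/def2-SVP in the gas phase.

Finally, where does the step lead? The path closes with a -3.1 kcal/mol reaction energy in electronic energy between the minima at the two ends of the path at ωB97M-V/def2-TZVP//B3LYP-D3(BJ)/def2-SVP in the gas phase. The same minima show a -3.1 kcal/mol reaction energy in electronic energy between the minima at the two ends of the path at B3LYP-D3(BJ)/def2-SVP in the gas phase. The separated molecules show a -5.5 kcal/mol reaction energy in electronic energy between the separate, relaxed molecules of the two sides at ωB97M-V/def2-TZVP//B3LYP-D3(BJ)/def2-SVP in the gas phase.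

The blind forecast of -4.0 kcal/mol for the reaction energy in electronic energy between the separate, relaxed molecules of the two sides at ωB97M-V/def2-TZVP//B3LYP-D3(BJ)/def2-SVP in the gas phase came out 1.5 kcal/mol too high, which counts as a hit.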